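`C=C/[C:3](OC(=O)OC)=[CH:2]\[CH:9]=[CH:5]/[CH3:7]`

Take the atoms that react and look at what sits on them. C3 carries a vinyl group and the oxygen of a methyl carbonate group, C2, C9 and C5 each carry one hydrogen, and C7, at the other end of the chain, is a methyl carbon holding H7. Here is the step as drawn: `C=C/[C:3](OC(=O)OC)=[CH:2]\[CH:9]=[CH:5]/[CH3:7]>>C=C[C@@H:3](OC(=O)OC)/[CH:2]=[CH:9]\[CH:5]=[CH2:7]`

What must change? Count along the chain of five carbons, C3, C2, C9, C5, C7. H7 sits on C7 on the left and on C3 on the right. So H7-C3 forms and H7-C7 breaks. Between those ends, C7-C5 rises to a double bond and C9-C2 rises to a double bond, while C5-C9 drops to a single bond and C2-C3 drops to a single bond. The vinyl group and the carbonate group are drawn alike on both sides, and on the right C3 holds four different groups. The step drawn here, read from left to right, is a [1,5]-sigmatropic hydrogen shift.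

You find the saddle point and the minima on both sides optimised at B3LYP-D3(BJ)/def2-SVP, and each other level here is a single point on those geometries. So what are your questions? How high is the barrier at each level? What is the reaction energy at each? How far does each barrier lie from the value at the geometry's own level?

Unless the sentence names something else, read every energy as electronic energy at B3LYP-D3(BJ)/def2-SVP in the gas phase and every barrier as measured from the reactant at its lowest located minimum. The geometry's own level gives a 39.7 kcal/mol barrier at B3LYP-D3(BJ)/def2-SVP in the gas phase, in electronic energy, above the reactant at its lowest located minimum. Now the single points, one by one. The first brings a 41.6 kcal/mol barrier at M06-2X/def2-TZVP//B3LYP-D3(BJ)/def2-SVP in the gas phase, in electronic energy, above the reactant at its lowest located minimum. The second brings a 38.3 kcal/mol barrier at PBE0-D3(BJ)/def2-TZVP//B3LYP-D3(BJ)/def2-SVP in the gas phase, in electronic energy, above the reactant at its lowest located minimum. The third brings a 40.0 kcal/mol barrier at ωB97X-D/6-311+G(d,p)//B3LYP-D3(BJ)/def2-SVP in the gas phase, in electronic energy, above the reactant at its lowest located minimum.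

Now look at the product end of the path. The geometry's own level gives a 7.8 kcal/mol reaction energy at B3LYP-D3(BJ)/def2-SVP in the gas phase, in electronic energy, between the reactant and the product, each at its lowest located minimum. Take the single points in the same order, and you read a 5.5 kcal/mol reaction energy at M06-2X/def2-TZVP//B3LYP-D3(BJ)/def2-SVP in the gas phase, in electronic energy, between the reactant and the product, each at its lowest located minimum. The next entry is a 7.2 kcal/mol reaction energy at PBE0-D3(BJ)/def2-TZVP//B3LYP-D3(BJ)/def2-SVP in the gas phase, in electronic energy, between the reactant and the product, each at its lowest located minimum. The last entry is a 4.2 kcal/mol reaction energy at ωB97X-D/6-311+G(d,p)//B3LYP-D3(BJ)/def2-SVP in the gas phase, in electronic energy, between the reactant and the product, each at its lowest located minimum.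

What about the shifts in the barrier? Keep the same order of levels. With B3LYP-D3(BJ)/def2-SVP as the reference, M06-2X/def2-TZVP//B3LYP-D3(BJ)/def2-SVP gives a barrier, counted from the reactant at its lowest located minimum, that is 1.9 kcal/mol higher, in electronic energy in the gas phase. With B3LYP-D3(BJ)/def2-SVP as the reference, PBE0-D3(BJ)/def2-TZVP//B3LYP-D3(BJ)/def2-SVP gives a barrier, counted from the reactant at its lowest located minimum, that is 1.4 kcal/mol lower, in electronic energy in the gas phase. With B3LYP-D3(BJ)/def2-SVP as the reference, ωB97X-D/6-311+G(d,p)//B3LYP-D3(BJ)/def2-SVP moves the barrier, counted from the reactant at its lowest located minimum, by no more than 0.3 kcal/mol, in electronic energy in the gas phase: the two values count as about the same.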